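The bonds to make and break in `C[Si](C)(C)/[C:4](=[C:9](\C)[N-:3][N+:5]#[C:8]C)[CH3:1]>>C[Si](C)(C)[C:4](/[C:9](C)=[N:3]\[N:5]=[CH:8]\C)=[CH2:1]` are H1-C8 and H1-C1. The step drawn here, read from left to right, is a [1,6] shift of hydrogen from a methyl group, cis to the dipole on the far carbon of the vinyl group, to the nitrile carbon of an N-vinyl nitrile imine, giving an azine. This shift is one of two rival steps of this nitrile imine, and this calculation does not show it to beat the other, ring closure to a 4H-pyrazole. The reactant is an open chain. C8 carries a methyl group and is triple-bonded to N5, which bears the positive charge. N3 bears the negative charge and is joined to N5 and to C9. C9 carries a methyl group of its own and is double-bonded to C4. C4 carries a trimethylsilyl group and the methyl carbon C1, and H1 is one of the three hydrogens on C1. H1 passes from C1 to C8, where it is the one hydrogen on that carbon. The product is drawn with no formal charges, and its azine chain runs through C8, N5, N3 and C9. C1 ends up as a methylene end, with C1-C4 rising to a double bond, and C4-C9 drops to a single bond. C9-N3 rises to a double bond, and N5-C8 goes from a triple bond to a double bond. The zero of every barrier is the reactant at its lowest located minimum; the level is B3LYP-D3(BJ)/def2-SVP throughout, and the kind of energy is electronic; no structure was relaxed in a solvent model: each such model acts on the gas-phase geometries as they are. This step's barrier is 22.6 kcal/mol in the gas phase and 22.4 kcal/mol in a conductor-like polarizable continuum model of toluene: a change of -0.2 kcal/mol. Among the steps counted for the class, 99 in all, the barrier shifts by a median of -0.3 kcal/mol, in eight of ten steps by -0.5 kcal/mol to -0.1 kcal/mol; this step, itself not counted, lies within that span. With a further step of the class in view, take 0.3 kcal/mol off its barrier in the gas phase to estimate the one in the conductor-like model of toluene; the margin that goes with the estimate is 0.2 kcal/mol (so far does the span reach from its median); what the margin covers is the shift's spread among the counted steps, not a model's error; at 0.2 kcal/mol the margin is over half of the median's 0.3 kcal/mol: the rule says which way the barrier shifts rather than how far. This step's barrier by the rule is 22.6 kcal/mol less 0.3 kcal/mol, which is 22.3 kcal/mol; the calculation in the conductor-like model of toluene gives 22.4 kcal/mol, so that 0.1 kcal/mol lies between the two, inside the margin; without the 0.3 kcal/mol of the rule the gap is 0.2 kcal/mol.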